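How far along its path does the saddle point of this step lie, and does the step go with the others of its class?

Let us take it from the drawing, and look at the groups on and next to the reacting atoms in the whole reaction: `C[C:3]#[N+:2][CH2-:8].CO/[CH:7]=[CH:9]/[N+](=O)[O-]>>CO[C@H:7]1[C:3](C)=[N:2][CH2:8][C@@H:9]1[N+](=O)[O-]`. The molecule written first, `C[C:3]#[N+:2][CH2-:8]`, is a chain of four heavy atoms: a methyl carbon, C3, N2 and C8. C3 carries the methyl group and is joined to N2 by a triple bond. N2 bears a formal positive charge and has C8 as its other neighbour. C8 is a methylene end with a formal negative charge. The molecule written second, `CO/[CH:7]=[CH:9]/[N+](=O)[O-]`, is an alkene with the double bond C7-C9. C7 carries a methoxy group and one hydrogen. C9 carries a nitro group and one hydrogen. The oxygen of the methoxy group is bonded directly to C7, and the nitrogen of the nitro group directly to C9.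

As drawn, from left to right, this step is a 1,3-dipolar cycloaddition of a nitrile ylide to an alkene.

Now follow the atoms across the arrow. C3 and C7 become neighbours, and the new bond C3-C7 forms. C8 and C9 become neighbours, and the new bond C8-C9 forms. Two bonds form in this step, one at each end of the alkene and one at each end of the chain of C3, N2 and C8. C7-C9 drops to a single bond. The triple bond of the molecule written first is drawn as a double bond in the product. The formal charges on N2 and C8 are absent from the product.

The product, `CO[C@H:7]1[C:3](C)=[N:2][CH2:8][C@@H:9]1[N+](=O)[O-]`, is a ring of five atoms. Going round it, one meets C7, C3, N2, C8 and C9, and C9 closes back onto C7. C7 holds the methoxy group and sits next to C3, which holds the methyl group and the double bond to N2. C9 holds the nitro group and sits next to C8, which is now a ring methylene between N2 and C9. C7 and C9 each have four different neighbours, and the drawing gives each a fixed configuration.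

At B3LYP-D3(BJ)/def2-SVP in the gas phase: electronic energies, counted from the complex of the two partners; a bond's progress is the share made of its change in Wiberg bond order between the path's two ends. This step's barrier is 5.8 kcal/mol and its reaction energy -56.5 kcal/mol. The saddle point has C3-C7 at 2.15 Å (bond order 0.33) and C8-C9 at 2.85 Å (bond order 0.12). 23%: so far, on the mean, the two forming bonds have come at the saddle point; over 166 steps of the class, computed alike, the median is 23%, and the middle eight tenths run from 17% to 27%: this step lies inside that span. Halved at the median of their reaction energies, -61.9 kcal/mol, these steps show a median of 22% at the saddle points of the more downhill half and of 24% in the other half: in this class the bonds have come less far at the saddle points of the more downhill steps; this step is of the less downhill half. Its class beside two others computed alike, in the order of their median reaction energies; each gives that median and the median of how far the bonds have come at the saddle points: this step's own class, 166 steps: -61.9 kcal/mol, 23%; 2,117 steps of the kind a Claisen-type [3,3]-sigmatropic rearrangement of an allyl vinyl or allyl aryl ether, sulfide or amine: -16.3 kcal/mol, 44%; 143 steps of the kind a [2+2] cycloreversion of a beta-lactone to a ketene and a carbonyl compound: +25.4 kcal/mol, 62%. Eight of ten or more of the steps of this step's class keep within 6 points of its median; allow for as much on a next step of the class; less far the more downhill that next step is. For steps of this kind the more reliable ωB97M-V/def2-TZVP puts the reaction energy about 8 kcal/mol lower than B3LYP-D3(BJ)/def2-SVP does, which would make it about -64 kcal/mol for this step. At ωB97M-V/def2-TZVP the median reaction energy for this step's class would be about -70 kcal/mol in place of -61.9 kcal/mol.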